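Look at the drawn structures with me, and start with what sits on the reacting atoms. The reactant is `[H]/[N:1]=[CH:8]\[CH:4]=[C:2]=N`. N1 is an imine nitrogen that carries one hydrogen and is doubly bonded to C8. C8 carries a hydrogen and is joined by a single bond to C4. C4, again with one hydrogen, is doubly bonded to C2, and C2 holds a second double bond to a terminal nitrogen that takes no label. You have an open chain of five heavy atoms, with no ring anywhere.

Now the product, `N=[C:2]1[CH:4]2[NH:1][CH:8]12`. What has happened? C8-C2 forms and C4-N1 forms. In the drawings, C4-C2 drops to a single bond and C8-N1 drops to a single bond. The terminal nitrogen on C2 keeps its double bond. The product is bicyclic: two three-membered rings that share the bond from C4 to C8, one holding N1 and the other holding C2.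

Which atoms take part at the saddle point? N1, C8, C4 and C2, and there the reacting atoms form a ring of four atoms. The saddle point and the minima on both sides of it were optimised at B3LYP-D3(BJ)/def2-SVP in the gas phase; every other level named below is a single point on those structures.

Here are the questions you should ask. How high is the climb from the open chain to this saddle point? How does the value differ when a further level is applied to the same structures? What does the dispersion term contribute?

A convention comes before any energy: what follows is electronic energy at B3LYP-D3(BJ)/def2-SVP in the gas phase wherever nothing else is named, with each barrier counted from the minimum at the reactant end of the path.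

Take the shifts one by one, beginning with the dispersion term. For this saddle point, at B3LYP-D3(BJ)/def2-SVP, in electronic energy, the D3(BJ) dispersion term moves the barrier, counted from the minimum at the reactant end of the path, by 0.4 kcal/mol, which counts as about the same.

And the remaining level, which differs in both name and basis set? In the calculation, set against B3LYP-D3(BJ)/def2-SVP, M06-2X/def2-TZVP//B3LYP-D3(BJ)/def2-SVP lowers the barrier, counted from the minimum at the reactant end of the path, by 1.2 kcal/mol, both in electronic energy in the gas phase.

With the shifts in hand, you can now read the barriers themselves. For this ring closure, the barrier in electronic energy above the minimum at the reactant end of the path in the gas phase, always with the saddle point and the minima on both sides as optimised at B3LYP-D3(BJ)/def2-SVP, comes to 80.5 kcal/mol at B3LYP-D3(BJ)/def2-SVP, 80.8 kcal/mol at B3LYP/def2-SVP and 79.3 kcal/mol at M06-2X/def2-TZVP.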